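`[Pd+:5]([c:4]1nccnc1NCc1cc(ccc1)NC(Nc1ccc(C)cc1)=O)(<-[OH:6][B-:3](O)(O)[c:2]1ccc(cc1)F)<-[P:1](C(C)(C)C)(C(C)(C)C)C(C)(C)C`

On both sides of the step, the pyrazine ring stays on Pd5 through C4, its amine arm and urea tail stay untouched, and O6 stays bonded to both Pd5 and B3. The step is drawn here: `[Pd+:5]([c:4]1nccnc1NCc1cc(ccc1)NC(Nc1ccc(C)cc1)=O)(<-[OH:6][B-:3](O)(O)[c:2]1ccc(cc1)F)<-[P:1](C(C)(C)C)(C(C)(C)C)C(C)(C)C>>[Pd:5](<-[P:1](C(C)(C)C)(C(C)(C)C)C(C)(C)C)(<-[OH:6][B:3](O)O)([c:2]1ccc(F)cc1)[c:4]1c(nccn1)NCc1cc(NC(=O)Nc2ccc(cc2)C)ccc1`. What happens here is the transmetalation of an aryl boronate to palladium. In the drawing, palladium carries a positive charge and holds C4, O6 and P1, while B3 carries a negative charge and holds O6, two further hydroxyl groups and the fluorophenyl ring at C2. The phosphine is tri-tert-butylphosphine, bound through P1. C2 already touches Pd5 at the start, though the drawing shows no bond between the two. Pd5-C2 forms and C2-B3 breaks. Both geometries and energies were computed with OrbMol v2 (a neural network potential).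

The forecaster, with only the drawing in hand, read the start as an internal ion pair, a cationic palladium held to an anionic boron through the hydroxyl oxygen O6. It judged that the ipso carbon C2 already leaned on the open site opposite P1, that the four-membered ring of palladium, oxygen, boron and carbon was pre-formed, and that much of the reorganisation had been paid for. The electron-rich fluoroaryl group, loaded by the negative boron, was thought to slide to the electrophilic metal with little further motion, and the strain of the small ring and the placing of an aryl opposite the strongly donating, bulky phosphine were taken to set a modest barrier. For the energy of the step, it weighed the loss of charge separation and a true metal-aryl sigma bond replacing a weak boron-carbon bond against two mutually cis aryls and a neutral boric acid held weakly through O6, and it settled on an exothermic step. It placed the saddle point fairly early to central, with C2 to Pd5 only slightly longer than the final bond, as contact existed from the start, and with C2 to B3 stretched and the ipso carbon bridging both atoms.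

This is one step of the cycle, from a complex taken as already formed. The energies come first. The zero is the first minimum, with gas-phase electronic energy. The computation yields a barrier of 7.3 kcal/mol. One initial conformer stands behind the barrier. For the barrier the forecast came to 10.0 kcal/mol, 2.7 kcal/mol too high. The end lies 10.3 kcal/mol below the start, and the profile also holds a barrier of 17.6 kcal/mol for the way back. The forecast of -14.0 kcal/mol for end minus start proved 3.7 kcal/mol too low. The potential stands in for ωB97M-V in def2-TZVPD. Pd5-C2 comes to 2.16 Å at the top, against 2.34 Å at the outset and 2.04 Å at the finish. On the forming bond at the transition state the forecaster offered 2.20 Å, which is 0.04 Å too long. At the outset C2-B3 is 1.66 Å, at the top 1.98 Å. For the breaking bond at the saddle point the forecast was 1.90 Å, 0.08 Å too short. At the outset Pd5-O6 is 2.16 Å, at the top 2.18 Å. Pd5-P1 is 2.38 Å at the top, against 2.34 Å at the outset and 2.46 Å at the finish. The angle C4-Pd5-C2 runs from 99° through 86° at the top to 79°. At the top the four atoms on Pd5 pair off, C2 across from P1 and O6 across from C4. The angle P1-Pd5-C2 goes from 177° at the top to 177° at the finish.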